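What sits on the reacting atoms of the two molecules? The ring of `C[c:4]1[n:8][n:5][cH:6][n:3][n:1]1` has six members, four nitrogens and two carbons: C4 carries a methyl group and C6 a hydrogen. In the alkyne `CS[C:10]#[C:7]C`, C7 carries a methyl group and C10 a methylthio group, bound through its sulfur.

What is the step as drawn? It is `C[c:4]1[n:8][n:5][cH:6][n:3][n:1]1.CS[C:10]#[C:7]C>>CS[C:10]1=[C:7](C)[C@H:6]2[N:5]=[N:8][C@:4]1(C)[N:1]=[N:3]2`. As drawn, from left to right, this step is a Diels-Alder reaction of an azine with an alkyne.

Which bonds are new? Two bonds form. C4-C10 joins the methyl-bearing ring carbon to the alkyne carbon with the methylthio group, and C6-C7 joins the ring carbon with the hydrogen to the alkyne carbon with the methyl group.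

Which bonds change their order? C10-C7 drops to a double bond. In the ring, C4-N1, C4-N8, N3-C6 and N5-C6 each drop to a single bond, while N1-N3 and N8-N5 each rise to a double bond.

What shape does the product have? In `CS[C:10]1=[C:7](C)[C@H:6]2[N:5]=[N:8][C@:4]1(C)[N:1]=[N:3]2`, C4 and C6 are the bridgeheads of a bicycle with three bridges of two atoms each.

A solvent model enters by single points alone, on the geometries optimised in the gas phase; barriers are heights above the separated molecules; barriers are told in electronic energy, at B3LYP-D3(BJ)/def2-SVP. The barrier of this step is 14.6 kcal/mol in a conductor-like polarizable continuum model of acetonitrile, 16.9 kcal/mol in the SMD (solvation model based on density) continuum model of acetonitrile; that makes a shift of +2.3 kcal/mol. Taking the 182 counted steps of the class together, the median of the shifts is +1.8 kcal/mol, and +1.3 kcal/mol to +2.3 kcal/mol is the span of eight in ten; this step, itself counted, lies at the upper edge of that span. Turning to a further step of this class, the estimate of the barrier in the SMD model of acetonitrile is the value in the conductor-like model of acetonitrile plus 1.8 kcal/mol, plus or minus 0.5 kcal/mol, the farthest that the span runs from its median; the margin takes up the spread of the shift: how near a continuum model comes to a real solvent is another matter. Taking this step as the case, 14.6 kcal/mol plus 1.8 kcal/mol is 16.4 kcal/mol; the barrier computed in the SMD model of acetonitrile is 16.9 kcal/mol; the two lie 0.5 kcal/mol apart, inside the margin; without the 1.8 kcal/mol of the rule the gap is 2.3 kcal/mol.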